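`C[C:6](O)([OH:4])[C@H:7](C)[C:2]#N`

Bonds to be made and broken run among C2, C6, C7 and O4: `C[C:6](O)([OH:4])[C@H:7](C)[C:2]#N>>C[C@@:6](O)([C:2]#N)[C@@H:7](C)[OH:4]`. This step is classed by the bonds that change in it: a carbon-carbon bond forms, a carbon-oxygen bond forms, a carbon-carbon bond breaks and a carbon-oxygen bond breaks; the other members are steps that start from one molecule, taken from two public data sets and computed anew, that share this pattern. The class takes in which changing bonds share an atom and leaves out all else in a structure; in size the members go up to 10 non-hydrogen atoms.

The reactant is a geminal diol with a nitrile on the neighbouring carbon. C6 bears a methyl group, two hydroxyl groups and C7, and O4 is the oxygen of one of those hydroxyl groups. C6 carries two hydroxyl groups, so it is no stereocentre in the reactant. C7 bears a hydrogen, a methyl group and the cyano group, whose carbon is C2, and it is the one stereocentre drawn on this side. C6-C2 forms and C7-O4 forms, while C7-C2 breaks and C6-O4 breaks. At the saddle point, C2, C6, C7 and O4 make up a ring of four atoms. The product is a cyanohydrin at C6 with a second hydroxyl group on the next carbon: C6 now bears the cyano group beside its one remaining hydroxyl group and is a new stereocentre, and C7 now bears O4 as a hydroxyl group.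

Counted from the minimum at the reactant end of the path: electronic energies, gas phase, geometries from B3LYP-D3(BJ)/def2-SVP throughout. 94.0 kcal/mol at M06-2X/def2-TZVP, 90.3 kcal/mol at ωB97M-V/def2-TZVP: this step's barrier moves by -3.7 kcal/mol between the two. Its class, 95 steps computed alike, has a median of -1.0 kcal/mol for that change, with eight of ten from -2.8 kcal/mol to -0.1 kcal/mol: this step lies under the lower end of that span. A median move of -1.0 kcal/mol is less than the scatter around it: the allowance counts for more than the median; the barrier at ωB97M-V/def2-TZVP of a next step computed alike is estimated by its barrier at M06-2X/def2-TZVP with the class's median added, give or take 1.8 kcal/mol: the sum lay that near in eight of ten or more of the steps counted. Taken as it is, this step's barrier at M06-2X/def2-TZVP misses the one at ωB97M-V/def2-TZVP by 3.7 kcal/mol; adding the median gives 93.0 kcal/mol and leaves 2.7 kcal/mol: outside the allowance. This step is one of the 95 steps counted.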